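`C[N:9]=[N+:1]=[N-:7].CCO[C:4]1=[CH:8]CCCC1`

Exam question: follow this step from the two partners to the product, and state the height of its barrier, the place of its transition state and the order in which its bonds change.

Answer: the bonds change in a ring of five atoms, N9, N1 and N7 of the azide and C4 and C8 of the alkene. The reaction as drawn is `C[N:9]=[N+:1]=[N-:7].CCO[C:4]1=[CH:8]CCCC1>>CCO[C@@:4]12CCCC[C@@H:8]1[N:7]=[N:1][N:9]2C`. As drawn, from left to right, this step is a 1,3-dipolar cycloaddition of an azide to an alkene.

The azide `C[N:9]=[N+:1]=[N-:7]` is a chain of three nitrogen atoms: the methyl group stands on N9, N1 in the middle carries the positive formal charge, and N7 at the other end carries the negative one. The alkene `CCO[C:4]1=[CH:8]CCCC1` has a six-membered carbon ring with its double bond between C4 and C8; the ethoxy group stands on C4, and C8 carries one hydrogen.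

Read off the drawing, two bonds form, N9-C4 and N7-C8. C4-C8 drops to a single bond. N9-N1 drops to a single bond as well. In the product `CCO[C@@:4]12CCCC[C@@H:8]1[N:7]=[N:1][N:9]2C`, C4 carries the ethoxy group and N9, C8 carries N7, and the methyl group stays on N9. The six-membered carbon ring of the alkene is still in place, and C4 and C8 are now both members of a second ring with N9, N1 and N7.

Here the level is B3LYP-D3(BJ)/def2-SVP in the gas phase, energies are told in electronic energy and a barrier is measured from the complex of the two partners, save where something else is named. Bond orders are Wiberg bond orders in the IAO basis.

The atoms to watch are N9 and C4 on one side, N7 and C8 on the other. 4% of the way along the stretch of the path in which the bonds change, the electronic energy at B3LYP-D3(BJ)/def2-SVP in the gas phase lies 15.7 kcal/mol above the complex of the two partners; N9-C4 measures 2.55 Å (bond order 0.05), N7-C8 measures 2.48 Å (0.08).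

Where does the transition state lie? 39% of the stretch of the path in which the bonds change lies before the transition state.

How high is the barrier? The calculation gives a barrier of 23.9 kcal/mol at B3LYP-D3(BJ)/def2-SVP in the gas phase, in electronic energy, above the complex of the two partners. Beside it stands a barrier of 27.9 kcal/mol at ωB97M-V/def2-TZVP//B3LYP-D3(BJ)/def2-SVP in the gas phase, in electronic energy, above the complex of the two partners.

Which of the two new bonds has come further at the transition state? At the transition state, N9-C4 is less advanced than N7-C8.

Do N9-C4 and N7-C8 change together or one after the other? Along the path N9-C4 lags behind N7-C8. In the calculation, N7-C8 is half changed at 41% of the stretch of the path in which the bonds change, and N9-C4 is half changed at 64% of that stretch. Over the energy profile, the path has a single stage.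

Then the atoms N9, C4, N7 and C8 are the ones to read once more. 99% of the way along the stretch of the path in which the bonds change, the electronic energy at B3LYP-D3(BJ)/def2-SVP in the gas phase lies 5.1 kcal/mol below the complex of the two partners; N9-C4 measures 1.62 Å (bond order 0.85), N7-C8 measures 1.49 Å (0.97). The point at 99% of that stretch is not the path's end: its energy stands 15.2 kcal/mol above the minimum at the product end of the path. The step as a whole has a reaction energy of -20.3 kcal/mol at B3LYP-D3(BJ)/def2-SVP in the gas phase, in electronic energy, between the minima at the two ends of the path.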